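Which bonds change in the step `N#C[C:6]#[C:4][CH2:9][O:7][S@:5](=O)c1ccccc1>>N#C[C:6](=[C:4]=[CH2:9])[S:5](=O)(c1ccccc1)=[O:7]`, and where does the calculation place this step within its class?

In the reactant a cyano group sits on C6, the methylene carbon C9 stands next to C4, and a phenyl ring and a second oxygen sit on S5, beside O7. As drawn, from left to right, this step is a [2,3] rearrangement of a propargyl sulfinate to an allenyl sulfone. The left side holds the reacting atoms in one open chain: C6 is triply bonded to C4, C4 is singly bonded to C9, C9 is singly bonded to O7, and O7 is singly bonded to S5, which is drawn as a stereocentre. The right side is an allene: the terminal methylene carbon C9 is doubly bonded to C4, and C4 is doubly bonded to C6, which bears the cyano group and S5. On that side S5 carries the phenyl ring and two doubly bonded oxygens, O7 among them, and the drawing marks no stereocentre there. New on the product side is C6-S5, a carbon-sulfur bond between the two ends of the chain. Gone is C9-O7, the carbon-oxygen bond of the reactant. C4-C9 rises to a double bond, and O7-S5 rises to a double bond. C6-C4 is a triple bond on the left and a double bond on the right.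

Reaction energies are differences between the reactant and the product, each at its lowest located minimum; the two levels differ in how the energy is computed, not in the structures: the geometries are those of B3LYP-D3(BJ)/def2-SVP; electronic energies in the gas phase are used throughout. This step's reaction energy reads 2.9 kcal/mol at B3LYP-D3(BJ)/def2-SVP and -11.6 kcal/mol at B3LYP-D3(BJ)/def2-TZVP, a shift of -14.5 kcal/mol; the reaction energy's sign turns between the two levels. In this class, with 85 steps counted, the shift has its median at -14.3 kcal/mol; -15.3 kcal/mol to -13.0 kcal/mol holds eight of ten; among those counted, this step lies inside that span. For a further step of this class, the class's rule gives that step's reaction energy at B3LYP-D3(BJ)/def2-TZVP as the one at B3LYP-D3(BJ)/def2-SVP less 14.3 kcal/mol; 1.3 kcal/mol is the margin (how far that span reaches from its median); what the margin covers is the shift's spread among the counted steps, not the error of either level. Applied to this step, the rule turns 2.9 kcal/mol into -11.4 kcal/mol (less 14.3 kcal/mol), against -11.6 kcal/mol at B3LYP-D3(BJ)/def2-TZVP; the difference, 0.2 kcal/mol, is inside the margin; taken over unchanged, the value at B3LYP-D3(BJ)/def2-SVP would lie 14.5 kcal/mol from the one at B3LYP-D3(BJ)/def2-TZVP.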